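`CC(=O)OC[C@:5]1(C(F)(F)F)[CH2:8][C:1](=O)[O:7]1>>CC(=O)OC[C:5](C(F)(F)F)=[O:7].O=[C:1]=[CH2:8]`

`O=[C:1]1[CH2:8][C@@:5](c2cccc(Cl)c2)(C(F)(F)F)[O:7]1>>O=[C:1]=[CH2:8].FC(F)(F)[C:5](c1cccc(Cl)c1)=[O:7]`

The two reactions shown share their class: either one, taken from left to right as drawn, is a [2+2] cycloreversion of a beta-lactone to a ketene and a carbonyl compound.

The acetoxymethyl member and the 3-chlorophenyl member share one core: on the left-hand side each is a single molecule built on a ring of four atoms, and on the right-hand side each has the same ketene beside a carbonyl compound. Reading round the ring, C1 carries the carbonyl oxygen and is joined to C8, a methylene carbon; C8 is joined to C5, C5 to the ring oxygen O7, and O7 back to C1. C5 also carries a trifluoromethyl group. Between the two sides, C8-C5 breaks and O7-C1 breaks, and the ring is gone. C8-C1 rises to a double bond, which makes the ketene, and C5-O7 rises to a double bond, which makes the carbonyl compound. The one group that changes is the second substituent on C5. In the acetoxymethyl member it is tied to C5 through its methylene carbon, and that carbon bears the ester oxygen. In the 3-chlorophenyl member it is tied to C5 through a ring carbon of the benzene ring, and the chlorine stands meta to that carbon. On the left-hand side this group sits directly on C5, a ring atom whose bonds change. On the right-hand side it sits directly on C5 again, now the carbonyl carbon, and the ketene holds none of it.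

Lower means further towards the negative; at 1.0 kcal/mol or less apart, two reaction energies are too close to call; one definition serves both members: right-hand side less left-hand side, taken between the separate, relaxed molecules of the two sides; what is compared throughout is the electronic reaction energy at B3LYP-D3(BJ)/def2-SVP; the structures of reactants and products were optimised once, in the gas phase, and both media use them.

The acetoxymethyl member's reaction energy in the gas phase amounts to 36.4 kcal/mol, the 3-chlorophenyl member's to 31.0 kcal/mol; the two differ by 5.4 kcal/mol, with the 3-chlorophenyl member the lower.

In a conductor-like polarizable continuum model of toluene the reaction energy of the acetoxymethyl member is 36.0 kcal/mol and that of the 3-chlorophenyl member 31.3 kcal/mol: the 3-chlorophenyl member is lower in reaction energy by 4.7 kcal/mol.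

The difference, the 3-chlorophenyl member's reaction energy less the acetoxymethyl member's, is what a formal exchange would cost or give: the 3-chlorophenyl member's reaction forwards together with the acetoxymethyl member's backwards.

Between the gas phase and the conductor-like model of toluene the shifts in reaction energy are -0.4 kcal/mol for the acetoxymethyl member, +0.3 kcal/mol for the 3-chlorophenyl member: the difference goes from -5.4 kcal/mol to -4.7 kcal/mol, a change of 0.7 kcal/mol.

For this class the count runs over 170 pairs, which draw on 138 reactions: 0.2 kcal/mol is the median size of a difference's change, 0.2 kcal/mol that of a reaction energy's shift; in eight pairs out of ten the change is 0.5 kcal/mol or less; 136 pairs can be ranked in the gas phase, and in the conductor-like model of toluene the ranking is unchanged in 135, reversed in none and lost, as too close, in 1; this pair was itself counted for the class.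

For a pair of the class that was not counted, take the difference as it stands in the gas phase and use that value in the conductor-like model of toluene: eight pairs out of ten stay within 0.5 kcal/mol; in 135 of the 136 ranked pairs the lower member stays the same; in this class one reaction energy alone shifts no more than a difference changes: 0.2 kcal/mol against 0.2 kcal/mol in the median; what is measured is the change of medium, not the error of the continuum model.

The rule, applied to this pair, misses by 0.7 kcal/mol, outside the 0.5 kcal/mol allowed; the 3-chlorophenyl member stays the lower member, in the gas phase and in the conductor-like model of toluene.

How often such an estimate holds was counted on some computed cases of the class; for further cases it may hold less often.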